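We begin with what the forecaster could see: the structures and the bonds that change. It could see no number from the calculation. So let us write the step on the board as it saw it: `COC(=O)[C:2]#[N+:8][N-:4]C.c1coc([C:5]#[CH:7])n1>>COC(=O)[c:2]1[n:8][n:4](C)[c:5](-c2ncco2)[cH:7]1`. As drawn, from left to right, this step is a 1,3-dipolar cycloaddition of a nitrile imine to an alkyne. Partner A is `C[N-:4][N+:8]#[C:2]C(=O)OC`, which bears C2, N4 and N8, and partner B is `[CH:7]#[C:5]c1ncco1`, which bears C5 and C7.

Let us read the drawing slowly. In partner A, C2 carries the ester group and is triply bonded to N8, which bears the formal positive charge. N8 is joined to N4, which bears the formal negative charge and a methyl group. In partner B, C5 carries the oxazole ring and is triply bonded to C7, the terminal carbon with its hydrogen. Two bonds form: C2-C7 and N4-C5. The product ring has five atoms, and we can walk around it on the board: C2, N8, N4, C5, C7.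

Now the reasoning from those drawings. The forecaster reasoned that the ester group would make C2 the electrophilic end of the dipole. It reasoned that the oxazole ring would polarise the alkyne and leave C7 as the nucleophilic, open end, but that polarity is probably mistaken: an oxazole joined through its C=N carbon withdraws electrons and should make C7 the electrophilic end. The forecaster expected C2-C7 to be the shorter contact at the transition state. It thought N4-C5 would trail because it pictured N4 as the more electron-rich end. For the barrier, the forecaster reasoned that the ester should bring down the empty orbital of the dipole and ease the electronic part. It reasoned that the loss of translational and rotational freedom should then add a penalty in free energy. The forecaster judged the barrier from those two parts. The forecaster reasoned that a strongly exergonic step with forming bonds still long should have an early transition state.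

Let us turn to the calculation and fix our terms. The setting, unless another is named: free energy (low modes after Grimme, 1 M), ωB97M-V/def2-TZVP//B3LYP-D3(BJ)/def2-SVP, the gas phase, with a barrier measured from the separated molecules.

How high is the climb? With the saddle point and the minima on both sides kept as optimised at B3LYP-D3(BJ)/def2-SVP, the barrier in free energy (low modes after Grimme, 1 M) above the separated molecules in the gas phase comes to 12.3 kcal/mol at B3LYP-D3(BJ)/def2-SVP, 18.6 kcal/mol at B3LYP/6-31G(d), 17.7 kcal/mol at ωB97X-D/6-311+G(d,p), 19.4 kcal/mol at ωB97X-D/def2-TZVP and 18.0 kcal/mol at ωB97M-V/def2-TZVP. The blind forecast of 19.0 kcal/mol for the barrier in free energy (low modes after Grimme, 1 M) above the separated molecules at ωB97M-V/def2-TZVP//B3LYP-D3(BJ)/def2-SVP in the gas phase proved 1.0 kcal/mol too high, which counts as a hit. Between the two ends of the step stands a -102.1 kcal/mol reaction energy at ωB97M-V/def2-TZVP//B3LYP-D3(BJ)/def2-SVP in the gas phase, in free energy (low modes after Grimme, 1 M), between the separate, relaxed molecules of the two sides.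

Next we go to the top of the climb. Is this a true saddle point? The structure has a single imaginary frequency of 315i cm-1, and the path runs in one stage. What does reaching it cost each partner? The electronic distortion energy of partner B at B3LYP-D3(BJ)/def2-SVP in the gas phase, 3.5 kcal/mol, is smaller than that of partner A, 9.4 kcal/mol. Against that stands an electronic interaction energy of -12.7 kcal/mol between the two distorted partners at the transition state at B3LYP-D3(BJ)/def2-SVP in the gas phase.

Let us look at the two gaps the new bonds must close. The optimised structure has C2-C7 measuring 2.26 Å at the transition state. The forecast of 2.20 Å for C2-C7 proved 0.06 Å too short, which counts as a hit. Across the other gap we find N4-C5 measuring 2.61 Å. The forecast of 2.42 Å for N4-C5 proved 0.19 Å too short. For scale, next come C2-C7 measuring 1.41 Å at the product end of the path and N4-C5 measuring 1.38 Å.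

How far have the bonds come? By bond order is meant the Wiberg bond order in the IAO basis, at B3LYP-D3(BJ)/def2-SVP. The saddle point has a C2-C7 bond order of 0.23 at the transition state and an N4-C5 bond order of 0.12. Around the ring we also find an N8-N4 bond order of 1.57, a C2-N8 bond order of 1.98 and a C7-C5 bond order of 2.59. C2-C7 has made 17% of its change in bond order. N4-C5 has made 9% of its change in bond order. On average the two forming bonds stand at 13% of their change in bond order. The blind forecast that the transition state would be early holds: the transition state is early.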